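The reactant end of the path holds two partners, the neutral sulfide `COCCSC` and the sulfonium cation `C[S+](C)C`. The reaction as drawn, with labels on the reacting atoms, is `COCC[S:6]C.C[S+:3](C)[CH3:2]>>COCC[S@+:6](C)[CH3:2].C[S:3]C`. As drawn, from left to right, this step is a bimolecular transfer of an alkyl group from an onium salt to a sulfide. In the sulfide, S6 carries one methyl group and a two-carbon chain, and that chain runs through two methylene carbons to an ether oxygen bearing a terminal methyl group. No bond of that oxygen changes. In the cation, S3 carries three methyl groups and the positive formal charge, and C2 is the carbon of one of these methyl groups. The drawn structures fix the bonds at stake: S6-C2 forms and C2-S3 breaks. C2 keeps its three hydrogens on both sides of the equation. The other two methyl groups stay on S3, which ends up in the neutral sulfide `C[S:3]C`, while S6 ends up with three carbon substituents and the positive formal charge in `COCC[S+:6](C)[CH3:2]`. Each side of the equation thus holds one cation and one neutral sulfide, and the change centres on three atoms: S3, C2 and S6.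

What follows is electronic energy at B3LYP-D3(BJ)/ma-def2-SVP (with p functions on hydrogen) in a conductor-like polarizable continuum model of acetonitrile wherever nothing else is named, with each barrier counted from the complex of the two partners; the geometries were optimised in that medium too. The bond orders are of Wiberg's kind, in the IAO basis. The path runs in one stage. Near the start of the stretch in which the bonds change, the two distances to look at are S6-C2 and C2-S3. In the calculation, at 5% of the stretch of the path in which the bonds change the electronic energy at B3LYP-D3(BJ)/ma-def2-SVP (with p functions on hydrogen) in a conductor-like polarizable continuum model of acetonitrile is 7.9 kcal/mol above the complex of the two partners, with S6-C2 at 2.81 Å (bond order 0.06), C2-S3 at 1.92 Å (0.91). How long are S6-C2 and C2-S3 at the middle of that stretch, and how high is the energy there? At 50% of that stretch the energy is 22.9 kcal/mol, with S6-C2 at 2.38 Å (bond order 0.45), C2-S3 at 2.37 Å (0.46). The path goes on beyond the point at 50% of that stretch: the energy there is still 21.7 kcal/mol above the minimum at the product end of the path. The calculation gives a reaction energy in electronic energy between the minima at the two ends of the path at B3LYP-D3(BJ)/ma-def2-SVP (with p functions on hydrogen) in a conductor-like polarizable continuum model of acetonitrile that comes to 1.2 kcal/mol.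

Where does the transition state lie? The transition state is reached at 52% of the stretch of the path in which the bonds change. How far have the two bonds changed at that point? At the transition state the two forming and breaking bonds stand, on average, at 52% of their change in bond order; under 40% counts as early and over 60% as late, so it is central; the per cent of the stretch measures something else, the place on the way. How high is the barrier of the step? The step has a barrier in electronic energy above the complex of the two partners at B3LYP-D3(BJ)/ma-def2-SVP (with p functions on hydrogen) in a conductor-like polarizable continuum model of acetonitrile that comes to 23.0 kcal/mol, with a barrier in electronic energy above the complex of the two partners at ωB97M-V/def2-TZVP//B3LYP-D3(BJ)/ma-def2-SVP (with p functions on hydrogen) in a conductor-like polarizable continuum model of acetonitrile that comes to 29.2 kcal/mol beside it.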